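`C=CC[N+:8](=[CH2:7])[O-:5].C[Se][CH:2]=[CH2:6]`

Bonds for this step: C7-C2 forms and O5-C6 forms. That is the whole list of new bonds, and nothing breaks outright. The two molecules are `C=CC[N+:8](=[CH2:7])[O-:5]` and `C[Se][CH:2]=[CH2:6]`, and the product is `C=CC[N:8]1[CH2:7][C@H:2]([Se]C)[CH2:6][O:5]1`.

Reading the labels off the drawings. In the nitrogen-containing molecule, N8 carries the formal positive charge, O5 the negative one, and C7 is the methylene end that is double-bonded to N8. N8 also holds an allyl group, which is drawn the same on both sides of the arrow. In the other molecule, C2 is the alkene carbon that bears the methylselanyl group and C6 is the unsubstituted methylene end. C7 goes to the carbon with selenium on it, and O5 goes to the free methylene end. C7-N8 drops to a single bond. C2-C6 drops to a single bond. Both formal charges are gone in the product, and C2 becomes a stereocentre.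

The product holds a ring of five atoms, running O5, N8, C7, C2, C6. At the saddle point the reacting atoms form a ring of five atoms as well, and the approach is endo.

Note to self on how the data were made: the saddle point and the minima on both sides were optimised at B3LYP-D3(BJ)/def2-SVP in the gas phase, and every other level below is a single point on those structures.

Questions for the energies. How high is the barrier at the geometry's own level? How much energy does the ring closure release? And what do the other levels give for the same two quantities?

Convention for these notes: barriers are counted from the separated molecules; unless something else is named they are given in electronic energy, in the gas phase, at B3LYP-D3(BJ)/def2-SVP. The optimising level itself yields a barrier in electronic energy above the separated molecules at B3LYP-D3(BJ)/def2-SVP in the gas phase that comes to 6.4 kcal/mol. Going across to the product comes with a -30.0 kcal/mol reaction energy in electronic energy between the separate, relaxed molecules of the two sides at B3LYP-D3(BJ)/def2-SVP in the gas phase.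

Now the single points, one level after another. The next one on my list returns a barrier in electronic energy above the separated molecules at M06-2X/6-31G(d)//B3LYP-D3(BJ)/def2-SVP in the gas phase that comes to 6.7 kcal/mol. As a difference, set against B3LYP-D3(BJ)/def2-SVP, M06-2X/6-31G(d)//B3LYP-D3(BJ)/def2-SVP moves the barrier, counted from the separated molecules, by 0.3 kcal/mol, which counts as about the same, both in electronic energy in the gas phase. For the product side I get a -40.7 kcal/mol reaction energy in electronic energy between the separate, relaxed molecules of the two sides at M06-2X/6-31G(d)//B3LYP-D3(BJ)/def2-SVP in the gas phase.

The third level has a barrier in electronic energy above the separated molecules at PBE0-D3(BJ)/def2-SVP//B3LYP-D3(BJ)/def2-SVP in the gas phase that comes to 4.9 kcal/mol. Set against B3LYP-D3(BJ)/def2-SVP, PBE0-D3(BJ)/def2-SVP//B3LYP-D3(BJ)/def2-SVP lowers the barrier, counted from the separated molecules, by 1.4 kcal/mol, both in electronic energy in the gas phase. Its number for the overall step is a -37.3 kcal/mol reaction energy in electronic energy between the separate, relaxed molecules of the two sides at PBE0-D3(BJ)/def2-SVP//B3LYP-D3(BJ)/def2-SVP in the gas phase.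

The fourth level comes with a -36.3 kcal/mol reaction energy in electronic energy between the separate, relaxed molecules of the two sides at ωB97X-D/def2-SVP//B3LYP-D3(BJ)/def2-SVP in the gas phase. For the saddle point it has a barrier in electronic energy above the separated molecules at ωB97X-D/def2-SVP//B3LYP-D3(BJ)/def2-SVP in the gas phase that comes to 8.8 kcal/mol. Set against B3LYP-D3(BJ)/def2-SVP, ωB97X-D/def2-SVP//B3LYP-D3(BJ)/def2-SVP raises the barrier, counted from the separated molecules, by 2.4 kcal/mol, both in electronic energy in the gas phase.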